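Notes to self on this one. The forecaster could see the drawn structures and the bonds that change, and no number from the calculation. The step as drawn: `C1CC1n1cc(c(=O)c2c1c(c(N1C[C@@H](C([N:7](CC)CCC[CH2:1][Br:4])[C@H](C1)C)C)c(F)c2)OC)C(O)=O>>[CH2:1]1[N+:7](CCC1)(C1[C@@H](C)CN(c2c(cc3c(n(C4CC4)cc(c3=O)C(O)=O)c2OC)F)C[C@@H]1C)CC.[Br-:4]`. The step is a displacement of bromide by an amine of the same chain, which closes a ring.

In the reactant N7 carries an ethyl group, a ring carbon and a four-carbon chain that ends in C1, and C1 carries Br4. The product holds a five-membered ring with a formal positive charge on its nitrogen, and bromide stands apart. N7-C1 forms and C1-Br4 breaks.

The forecaster pictured N7 attacking C1 from the back. The forecaster reasoned that two neutral groups would become a separated cation and anion in the gas phase, and that this would be the main source of the barrier. It reasoned that bromide would be a good leaving group and that the primary carbon C1 would be open to attack. The forecaster argued that the tether would remove a large entropy penalty. It also expected the groups on N7 to make it a poor nucleophile. The forecaster expected a bent attack angle at C1 in the closing ring, with some cost in energy. The forecaster judged the barrier from these points weighed against each other.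

The forecaster reasoned that bromide would have to leave far enough to carry real negative charge. C1-Br4 should then be stretched well beyond its normal length at the saddle point. It expected N7-C1 to be fairly short there and clearly longer than in the product. The ring closure and the groups on N7 should keep that bond from being any shorter.

Now the calculation. The neural network potential OrbMol v2 gave both energies and geometries. The zero is the minimum at the start of the path, with gas-phase free energy (298 K and 1 atm, Grimme's treatment of low modes).

The step comes out with a 30.7 kcal/mol barrier. The blind guess of 25.0 kcal/mol for the barrier lies 5.7 kcal/mol under the calculated value. Comparing the two sides of the step, the computation finds a reaction energy that comes to 10.9 kcal/mol between the path's two minima, the products lying together as an ion pair. The barrier is that of one starting conformer.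

Now the bonds. The bond orders are Wiberg's, by GFN2-xTB. The two reacting bonds show an N7-C1 bond order of 0.38 at the transition state and a C1-Br4 bond order of 0.49.

For the carbon-bromine bond, the reactant has C1-Br4 of length 1.95 Å in the path's first minimum. Next comes C1-Br4 at 2.58 Å in the transition state. The forecast of 2.60 Å for C1-Br4 is 0.02 Å longer than the calculated value.

The new bond shows N7-C1 measuring 1.55 Å at the product end of the path. Set beside that is N7-C1 at 2.01 Å at the transition state. The guess of 2.08 Å for N7-C1 is 0.07 Å longer than the calculated value. The potential approximates ωB97M-V with def2-TZVPD. The uphill reaction energy belongs to the gas phase. A polar solvent stabilises the ammonium and bromide ions, and there such a ring closure runs downhill.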